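Look at the reacting atoms in `C[NH:8][NH:2][CH2:3][CH2:5]O>>C/[N:8]=[NH+:2]\[CH2-:3].O[CH3:5]`: N8 carries a methyl group and the hydrogen H8, N2 carries one hydrogen, C3 is a methylene, and C5, the next methylene along the chain, carries a hydroxyl group. In this step a carbon-hydrogen bond forms, a carbon-carbon bond breaks, a hydrogen-nitrogen bond breaks and a nitrogen-nitrogen single bond becomes a double bond; the steps of its class, steps that start from one molecule, taken from a public data set and computed anew, all share this pattern of bonds between the same elements. Membership goes by the changing bonds and by which of them share an atom, not by what else the molecule bears; the largest member has 10 non-hydrogen atoms. You start from `C[NH:8][NH:2][CH2:3][CH2:5]O`, one molecule with a nitrogen-nitrogen single bond, a methyl group at one end of that bond and a two-carbon chain at the other, and the chain ends in the hydroxyl group. Which bonds change? The chain is cut at C5-C3, which breaks. N8-H8 breaks, and C5-H8 forms, which puts H8 on C5. And the saddle point? There H8, N8, N2, C3 and C5 are the reacting atoms, and they form a ring of five atoms. How many molecules come out? Two. One is `[CH3:5]O`, methanol, where C5 bears the hydroxyl group and three hydrogens, the former H8 among them. The other is `[CH2-:3]/[NH+:2]=[N:8]\C`, with the new double bond N2-N8: N8 bears the methyl group alone, N2 bears its hydrogen and a formal positive charge, and C3, a methylene, bears a formal negative charge. Counted from the minimum at the reactant end of the path: electronic energies, gas phase, geometries from B3LYP-D3(BJ)/def2-SVP throughout. The barrier of this step: 73.3 kcal/mol at B3LYP/def2-SVP; 72.4 kcal/mol at B3LYP-D3(BJ)/def2-SVP; the move, -0.9 kcal/mol. That move has a median of -0.4 kcal/mol in its class (57 steps computed alike) and runs from -0.9 kcal/mol to +0.3 kcal/mol in eight of ten: this step lies at the lower edge of that span. In the median the class hardly moves, by -0.4 kcal/mol: what matters is the allowance; for a next step of this class computed alike, add the class's median to its barrier at B3LYP/def2-SVP and allow 0.7 kcal/mol either way for the barrier at B3LYP-D3(BJ)/def2-SVP: in the class itself that held for eight of ten or more of the steps. Taken as it is, this step's barrier at B3LYP/def2-SVP misses the one at B3LYP-D3(BJ)/def2-SVP by 0.9 kcal/mol; the sum with the median, 72.9 kcal/mol, is 0.5 kcal/mol off, within the allowance. This step is one of the 57 steps counted.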